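What do the drawn structures alone tell us? In `C/[N+:7]([O-:4])=[CH:3]/c1ccc(F)cc1` the carbon C3 carries a hydrogen and a para-fluorophenyl ring and is drawn with a double bond to N7. N7 bears a methyl group and a formal positive charge, and its neighbour O4 bears the formal negative charge. In `FC(F)(F)[C:5]#[CH:6]` the carbon C5 holds the trifluoromethyl group, while C6 is the end of the triple bond that carries only a hydrogen.

The product is `C[N:7]1[O:4][C:5](C(F)(F)F)=[CH:6][C@H:3]1c1ccc(F)cc1`. It contains a ring of five atoms made up of N7, O4, C5, C6 and C3. Two bonds are needed for that ring: C3-C6 forms, and O4-C5 forms. In the drawing C3-N7 drops to a single bond, and the triple bond between C6 and C5 becomes a double bond. The trifluoromethyl group ends up on the ring carbon next to O4, and the aryl group on the ring carbon next to N7.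

The drawings leave several things open. How high is the climb? Where on the path does the transition state lie? Do the bonds change in one go or in separate stages? How long are the two new bonds at given points of the path?

Two conventions have to be fixed, or the numbers mean nothing. On the bonds, bond orders are Wiberg bond orders in the IAO basis. On the energies, energies are given in electronic energy at B3LYP-D3(BJ)/def2-SVP in the gas phase, unless something else is named, and a barrier is counted from the complex of the two partners.

The place to begin is near the reactant end, and the things to look at are the two gaps that must close, carbon to carbon and oxygen to carbon. In the calculation, at 25% of the stretch of the path in which the bonds change the electronic energy at B3LYP-D3(BJ)/def2-SVP in the gas phase is 10.9 kcal/mol above the complex of the two partners, with C3-C6 at 2.45 Å (bond order 0.14), O4-C5 at 2.21 Å (0.16).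

What has to be known next is where the top is. According to the computed path, the transition state lies at 44% of the stretch of the path in which the bonds change. How does that place rank in terms of bond change? Judged by how far the bond changes have come, the transition state is early. The height of that top is a barrier of 14.1 kcal/mol in electronic energy above the complex of the two partners at B3LYP-D3(BJ)/def2-SVP in the gas phase. A sceptic asks whether a second method moves this figure; the same geometries give a barrier of 15.7 kcal/mol in electronic energy above the complex of the two partners at ωB97M-V/def2-TZVP//B3LYP-D3(BJ)/def2-SVP in the gas phase.

Then the question of stages: along the path the bonds change in one stage. For each new bond one can ask where its midpoint lies. For the carbon-carbon contact, C3-C6 reaches half of its change at 55% of the stretch of the path in which the bonds change. For the oxygen-carbon contact, O4-C5 reaches half of its change at 58% of that stretch.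

What remains is the product end, where the ring atoms and the same two distances are the things to inspect. There, at 98% of the stretch of the path in which the bonds change the electronic energy at B3LYP-D3(BJ)/def2-SVP in the gas phase is 27.2 kcal/mol below the complex of the two partners, with C3-C6 at 1.59 Å (bond order 0.94), O4-C5 at 1.43 Å (0.98).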